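In `C[C:4]([CH:3]=[CH2:5])=[CH2:7]` a methyl group sits on C4, which is bonded to C3 and C7, and C3 is bonded to C5. In `CO/[CH:8]=[CH:6]/C=O` a formyl group sits on C6 and a methoxy group on C8, the two carbons of the double bond, and the two groups are drawn trans. The product `CO[C@H:8]1[CH2:7][C:4](C)=[CH:3][CH2:5][C@@H:6]1C=O` holds a ring of six carbons, closed by two new bonds, C5-C6 and C7-C8. C3-C4 rises to a double bond, while C5-C3, C4-C7 and C6-C8 each drop to a single bond.

As drawn, from left to right, this step is a Diels-Alder reaction.

The transition state taken here is exo, with the formyl group as the reference, and s-cis at the carbonyl group on C6.

What barrier should this pair face? The forecaster reasoned that the formyl group would make the alkene a good partner for the diene. It reasoned that the methoxy group would blunt that activation. It expected a barrier above that of a plain acrolein addition.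

How far should the step run? The forecaster reasoned that two pi bonds would become two sigma bonds in a new ring, so the reaction should release energy. It expected the lost conjugation of the dienophile to trim that gain.

How high is the saddle point, then? For all that comes next, here the level is ωB97M-V/def2-TZVP//B3LYP-D3(BJ)/def2-SVP in the gas phase, energies are told in electronic energy and a barrier is measured from the separated molecules, save where something else is named. The calculation places this saddle point at a barrier of 24.6 kcal/mol above the separated molecules, in electronic energy at ωB97M-V/def2-TZVP//B3LYP-D3(BJ)/def2-SVP in the gas phase. The blind forecast of 18.0 kcal/mol for the barrier in electronic energy above the separated molecules at ωB97M-V/def2-TZVP//B3LYP-D3(BJ)/def2-SVP in the gas phase was 6.6 kcal/mol too low.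

What becomes of that number in other kinds of energy? The first stop is a barrier of 25.9 kcal/mol above the separated molecules, in electronic energy with zero-point energy at ωB97M-V/def2-TZVP//B3LYP-D3(BJ)/def2-SVP in the gas phase. The second is a barrier of 25.2 kcal/mol above the separated molecules, in enthalpy at ωB97M-V/def2-TZVP//B3LYP-D3(BJ)/def2-SVP in the gas phase.

The free energy of activation is the difference in free energy between the transition state and its starting point. The harmonic treatment brings a barrier of 39.0 kcal/mol above the separated molecules, in free energy (harmonic, 1 atm) at ωB97M-V/def2-TZVP//B3LYP-D3(BJ)/def2-SVP in the gas phase. Beside it stands a barrier of 39.4 kcal/mol above the separated molecules, in free energy (low modes after Grimme, 1 atm) at ωB97M-V/def2-TZVP//B3LYP-D3(BJ)/def2-SVP in the gas phase. The other standard state comes with a barrier of 37.1 kcal/mol above the separated molecules, in free energy (harmonic, 1 M) at ωB97M-V/def2-TZVP//B3LYP-D3(BJ)/def2-SVP in the gas phase. The final entry is a barrier of 37.5 kcal/mol above the separated molecules, in free energy (low modes after Grimme, 1 M) at ωB97M-V/def2-TZVP//B3LYP-D3(BJ)/def2-SVP in the gas phase.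

Where does the count begin? So far the zero has been the separated molecules. The other zero is the complex, and from there the saddle point stands at a barrier of 25.3 kcal/mol above the complex of the two partners, in electronic energy at ωB97M-V/def2-TZVP//B3LYP-D3(BJ)/def2-SVP in the gas phase. The same zero gives a barrier of 27.7 kcal/mol above the complex of the two partners, in free energy (low modes after Grimme, 1 M) at ωB97M-V/def2-TZVP//B3LYP-D3(BJ)/def2-SVP in the gas phase.

How far apart do the two zeros lie? Counted from the complex of the two partners the barrier in electronic energy at B3LYP-D3(BJ)/def2-SVP in the gas phase is 2.7 kcal/mol higher than counted from the separated molecules. Keep basis-set superposition in mind: with a double-zeta basis, partners that sit close use each other's basis functions, so the complex and the saddle point both come out a few kcal/mol too low relative to the separated molecules.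

Where does the step lead? The step has a -38.4 kcal/mol reaction energy between the separate, relaxed molecules of the two sides, in electronic energy at ωB97M-V/def2-TZVP//B3LYP-D3(BJ)/def2-SVP in the gas phase. The blind forecast of -38.0 kcal/mol for the reaction energy in electronic energy between the separate, relaxed molecules of the two sides at ωB97M-V/def2-TZVP//B3LYP-D3(BJ)/def2-SVP in the gas phase was 0.4 kcal/mol too high, which counts as a hit. The path has a -31.2 kcal/mol reaction energy between the minima at the two ends of the path, in electronic energy at ωB97M-V/def2-TZVP//B3LYP-D3(BJ)/def2-SVP in the gas phase. It also has a -27.0 kcal/mol reaction energy between the minima at the two ends of the path, in electronic energy at B3LYP-D3(BJ)/def2-SVP in the gas phase.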